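Bonds to make and break, by label, in `CO[C:9](=[O:1])[CH-:7][N+:2]#[C:6]c1ccc(C#N)cc1>>CO[c:9]1[o:1][c:6](-c2ccc(C#N)cc2)[n:2][cH:7]1`: C6-O1 is the one bond to make, and no bond breaks outright. As drawn, from left to right, this step is a ring closure of a C-acyl nitrile ylide to an oxazole. The reactant is a single open-chain molecule carrying formal charges on two neighbouring atoms. C7 bears one hydrogen and the negative charge, and it is bonded to N2 and to the ester carbon C9. N2 bears the positive charge and is triply bonded to C6. C9 is the carbonyl carbon of a methyl ester, with O1 as its carbonyl oxygen and a methoxy group as its other substituent. C6 has one substituent, a benzene ring with a cyano group in the para position. The atoms to be joined are the carbonyl oxygen O1 and the carbon C6 at the far end of the chain. As O1 bonds to C6, C9-O1 drops to a single bond and C7-C9 rises to a double bond. C6-N2, triple in the reactant, is a double bond in the drawn ring. The product is a neutral oxazole, and its five-membered ring is the new feature. In that ring, O1 links C9 to C6, C6 bears the cyanophenyl group, C9 bears the methoxy group and C7 bears its hydrogen. Both barriers are electronic energies in the gas phase, counted from the reactant at its lowest located minimum, on geometries from B3LYP-D3(BJ)/def2-SVP. This step's barrier is 7.1 kcal/mol at M06-2X/def2-TZVP and 5.5 kcal/mol at ωB97M-V/def2-TZVP: it moves by -1.6 kcal/mol. Computed alike, 53 steps of its class show a median move of -1.9 kcal/mol; the middle eight tenths reach from -3.2 kcal/mol to -1.3 kcal/mol: this step lies inside that span. For a next step computed alike expect the barrier at ωB97M-V/def2-TZVP within 1.3 kcal/mol of its barrier at M06-2X/def2-TZVP plus the class's median: no fewer than eight of ten counted steps lay within the allowance. The bare distance between this step's two barriers is 1.6 kcal/mol; with the median added the sum reads 5.2 kcal/mol and misses by 0.3 kcal/mol: within the allowance. This step belongs to the 53 steps counted.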